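How high is the barrier when this diazo compound meets this alkyne, and what can I carry over to a next step of the same class?

Let us take the groups on the reacting atoms from the drawing: `COC(=O)[C:1](C(C)=O)=[N+:7]=[N-:2].C[C:3]#[C:5]Br>>COC(=O)[C@:1]1(C(C)=O)[N:7]=[N:2][C:3](C)=[C:5]1Br`. As drawn, from left to right, this step is a 1,3-dipolar cycloaddition of a diazo compound to an alkyne.

Look at the diazo compound. Its carbon C1 carries no hydrogen. Two groups sit on it, a methyl ester group and an acetyl group, each attached through its carbonyl carbon. C1 is joined by a double bond to N7, and N7 by a double bond to the end nitrogen N2. N7 bears a formal plus charge and N2 a formal minus charge.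

Now look at the alkyne. C3 and C5 share the triple bond, a methyl group sits on C3 and a bromine atom sits on C5, and neither of these two carbons bears a hydrogen. The two ends of the alkyne are different, and the drawing says which end goes where. C5, the carbon with the bromine atom, meets the diazo carbon: C1-C5 forms. C3, the carbon with the methyl group, meets the end nitrogen: N2-C3 forms. In the same step C1-N7 drops to a single bond, and C5-C3 drops from a triple to a double bond.

The product holds a new five-membered ring, running C1, N7, N2, C3, C5 and back to C1. The nitrogens in it carry no formal charge, the methyl group stays on C3 and the bromine atom stays on C5. C1 now has four single bonds, to the ester carbon, the acetyl carbon, N7 and C5, and is drawn as a stereocentre.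

On geometries from B3LYP-D3(BJ)/def2-SVP throughout: electronic energies in the gas phase, with barriers from the separated molecules. The barrier of this step: 31.7 kcal/mol at B3LYP/def2-SVP; 21.7 kcal/mol at B3LYP-D3(BJ)/def2-SVP; the move, -10.0 kcal/mol. Among the 226 steps of its class computed alike the median move is -7.9 kcal/mol; between -9.7 kcal/mol and -6.2 kcal/mol lie eight of ten: this step lies under the lower end of that span. For a next step of this class computed alike: add the class's median to the barrier at B3LYP/def2-SVP and allow for 1.8 kcal/mol: so near the sum came to the barrier at B3LYP-D3(BJ)/def2-SVP in eight of ten or more of these steps. This step's own sum, 23.8 kcal/mol, misses its barrier at B3LYP-D3(BJ)/def2-SVP by 2.1 kcal/mol: more than the allowance.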